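I have a triazine with a pentafluorophenyl group and an alkyne with a thiophene ring, and the ring that comes out has lost two nitrogens: what happens to the atoms on the way?

Let us begin with the reaction as drawn: `Fc1c(F)c(F)c(-[c:8]2nc[cH:3][n:9][n:5]2)c(F)c1F.c1csc([C:4]#[CH:1])c1>>Fc1c(F)c(F)c(-[c:8]2nc[cH:3][cH:1][c:4]2-c2cccs2)c(F)c1F.[N:9]#[N:5]`. Take the six-membered ring of the triazine. C8 carries the pentafluorophenyl group, and it sits between N5 and another ring nitrogen that has no label. N5 is bonded to N9, N9 is bonded to C3, and C3 carries a hydrogen. Beside C3 stands an unlabelled ring carbon with its own hydrogen, and that carbon closes the ring through the unlabelled nitrogen. In the alkyne, C4 carries the thiophene ring, attached at the carbon next to sulfur, and C1 is the terminal carbon with its hydrogen.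

Now compare the two sides of the drawing. C8-C4 forms and C3-C1 forms, which brings both alkyne carbons into the ring in place of N5 and N9. C8-N5 breaks and N9-C3 breaks, and the two nitrogens leave as a molecule of their own. The pentafluorophenyl group and the thiophene ring stand on neighbouring carbons of the new six-membered ring, which keeps one nitrogen.

As drawn, from left to right, this step is a Diels-Alder reaction of a triazine or pyridazine with an alkyne in which dinitrogen leaves in the same kinetic step. From the saddle point the path followed at this level leads down to the aromatic ring and dinitrogen and passes the bicyclic adduct's geometry without stopping at a minimum.

Two things are open, and we can take them in turn: where the saddle point lies, and in what order the four bonds change. For the energies that follow, the level is B3LYP-D3(BJ)/def2-SVP in the gas phase, the energies are given in electronic energy and a barrier is counted from the complex of the two partners, unless something else is named. For the bonds, the bond orders are of Wiberg's kind, in the IAO basis. The path runs in two stages through a single transition state, with no minimum between them.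

Where does the transition state lie? 15% of the stretch of the path in which the bonds change lies before the transition state. As for its character, early or late is judged here by the bond orders: on average the four forming and breaking bonds have come 19% of their way at the transition state (early under 40%, late over 60%), which makes it early; the place on the way, in per cent of the stretch, is a second measure. The calculation gives this saddle point a 23.9 kcal/mol barrier at B3LYP-D3(BJ)/def2-SVP in the gas phase, in electronic energy, above the complex of the two partners. Beside it stands a 32.0 kcal/mol barrier at ωB97M-V/def2-TZVP//B3LYP-D3(BJ)/def2-SVP in the gas phase, in electronic energy, above the complex of the two partners.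

Do the four bonds change together or one after the other? Along the path C8-C4 lags behind C3-C1, and along the path C8-N5 lags behind C8-C4. Of the two that break, along the path C8-N5 and N9-C3 change together.

Now watch the atoms C8 and C3 and the bonds that they hold. 50% of the way along the stretch of the path in which the bonds change, the electronic energy at B3LYP-D3(BJ)/def2-SVP in the gas phase lies 1.4 kcal/mol above the complex of the two partners; C8-C4 measures 1.85 Å (bond order 0.74), C3-C1 measures 1.53 Å (0.97), C8-N5 measures 1.50 Å (0.94), N9-C3 measures 1.53 Å (0.91).

Then look at N5 and N9 again, the two atoms that leave the ring. 98% of the way along that stretch, the energy lies at -54.2 kcal/mol; C8-C4 measures 1.44 Å (bond order 1.25), C3-C1 measures 1.41 Å (1.38), C8-N5 measures 2.29 Å (0.09), N9-C3 measures 2.33 Å (0.08).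

At 98% of that stretch the path is not yet at its end: the energy there lies 37.7 kcal/mol above the minimum at the product end of the path. The whole step comes to a reaction energy of -91.9 kcal/mol at B3LYP-D3(BJ)/def2-SVP in the gas phase, in electronic energy, between the minima at the two ends of the path.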